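This case is best read from the reactant end of the path, where every bond stands as drawn on the left of the arrow in `C/[CH:7]=[N+:4](/C)[O-:5].FC(F)[C:8]1=[CH:9]CCC1>>C[C@@H:7]1[N:4](C)[O:5][C@@H:9]2CCC[C@:8]12C(F)F`. As drawn, from left to right, this step is a 1,3-dipolar cycloaddition of a nitrone to an alkene. The group on the reacting carbon of the ring sits under the dipole's middle atom, and the ring that holds the reacting double bond points away from that atom.

The nitrone has a double bond between C7 and N4, with a formal positive charge on N4 and a formal negative charge on O5. C7 bears a methyl group and one hydrogen, and N4 bears a methyl group of its own. The alkene is a five-membered carbocycle. Its double bond joins C8 and C9; C8 bears the difluoromethyl group and C9 bears one hydrogen.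

On the right of the arrow two bonds have formed, C7-C8 and O5-C9. Each carbon of the alkene takes one new partner: C8, the carbon with the difluoromethyl group, is joined to C7, and C9, the carbon with the hydrogen, is joined to O5. The new ring contains C7, N4, O5, C9 and C8, and it shares C8-C9 with the carbocycle. The nitrone contributes the three atoms C7, N4 and O5 to that ring, and the alkene contributes the two atoms C8 and C9. C7-N4 drops to a single bond, and so does C8-C9. In the drawing of the product, N4 and O5 carry no formal charge.

Everything said so far is read from the drawing; from here on the account rests on the calculation. What follows is electronic energy at B3LYP-D3(BJ)/def2-SVP in the gas phase, with each barrier counted from the complex of the two partners, wherever nothing else is named. Bond orders are Wiberg bond orders in the IAO basis and charges are IAO charges.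

For the atom pairs C7 with C8 and O5 with C9, the point at 3% of the stretch of the path in which the bonds change has an electronic energy at B3LYP-D3(BJ)/def2-SVP in the gas phase of 7.3 kcal/mol above the complex of the two partners, with 2.88 Å for C7-C8 (bond order 0.04), 2.51 Å for O5-C9 (0.07). The path has a single stage.

How high is the transition state? The calculation finds an 18.6 kcal/mol barrier in electronic energy above the complex of the two partners at B3LYP-D3(BJ)/def2-SVP in the gas phase. Beside it stands a 21.8 kcal/mol barrier in electronic energy above the complex of the two partners at ωB97M-V/def2-TZVP//B3LYP-D3(BJ)/def2-SVP in the gas phase.

Where on the path does the transition state lie? 52% of the stretch of the path in which the bonds change lies before the transition state.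

And how far have the two forming bonds come there? The two forming bonds have made 39% of their change in bond order at the transition state, on average: by that measure (under 40% early, over 60% late) it is early; where it lies on the way, in per cent of the stretch, is another measure.

Turning again to C7-C8 and O5-C9, the point at 97% of the stretch of the path in which the bonds change has an electronic energy at B3LYP-D3(BJ)/def2-SVP in the gas phase of 9.8 kcal/mol below the complex of the two partners, with 1.71 Å for C7-C8 (bond order 0.88), 1.53 Å for O5-C9 (0.88). From the point at 97% of that stretch the energy has 10.4 kcal/mol yet to fall to the minimum at the product end of the path. The step has a reaction energy that comes to -20.2 kcal/mol in electronic energy between the minima at the two ends of the path at B3LYP-D3(BJ)/def2-SVP in the gas phase.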